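Look at `CO[C:4](=O)[C@:5]1(C)[CH:6]=[CH:8][C:3](C(C)=O)=[CH:7]1` and start with what sits where. You have a five-membered ring with two double bonds. C5 is the ring carbon without a double bond, and it carries a methyl group and an ester group, the ester bound through its carbon C4. C5 has two ring neighbours, C6 and C7. Where is the acetyl group? It stands on C3, which is bonded directly to C7 and joined to C6 through C8.

What can move here? The ester carbon C4 can leave C5 and land on either neighbour, and that is your fork. One branch is the shift to the remote carbon, `CO[C:4](=O)[C@:5]1(C)[CH:6]=[CH:8][C:3](C(C)=O)=[CH:7]1>>CO[C:4](=O)[C@H:6]1[C:5](C)=[CH:7][C:3](C(C)=O)=[CH:8]1`, where C4-C5 breaks and C4-C6 forms. In its ring, C5-C7 and C8-C3 rise to double bonds, while C6-C8 and C3-C7 drop to single bonds. The other branch is the shift towards the group, `CO[C:4](=O)[C@:5]1(C)[CH:6]=[CH:8][C:3](C(C)=O)=[CH:7]1>>CO[C:4](=O)[C@@H:7]1[C:5](C)=[CH:6][CH:8]=[C:3]1C(C)=O`, where C4-C5 breaks as well and C4-C7 forms. There, C5-C6 and C3-C8 rise to double bonds, while C7-C3 and C8-C6 drop to single bonds. What stays put? The methyl group remains on C5 and the acetyl group remains on C3 in both branches. The two paths part at the carbon that receives C4, and the acetyl group stands in a different place relative to that carbon.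

So what should the position of the acetyl group do? The forecaster pictured the five ring carbons as a pentadienyl fragment at the transition state. It reasoned that the migrating ester would draw electrons from that fragment and that its two ends and its centre would become electron-poor. In the shift to C6 the centre would be C3, and the acetyl group would then stand on an electron-poor carbon and should raise the energy of that transition state. In the shift to C7 the acetyl group would stand where little deficit should gather, and that transition state should escape the penalty. The forecaster also argued that the acetyl group would conjugate better at the end of the new diene in the product of that shift. The forecaster expected that the shift towards the group would have the lower barrier, and it guessed a size for the gap between the two.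

Now the energies. The level is ωB97M-V/def2-TZVP//B3LYP-D3(BJ)/def2-SVP in the gas phase and the energies are given in electronic energy, unless something else is named; a barrier is counted from the reactant at its lowest located minimum. The blind forecast that the shift towards the group path would have the lower barrier holds: the barrier in electronic energy above the reactant at its lowest located minimum at ωB97M-V/def2-TZVP//B3LYP-D3(BJ)/def2-SVP in the gas phase on the shift to the remote carbon path, 31.7 kcal/mol, is higher than that on the shift towards the group path, 28.4 kcal/mol. On the size of the gap, the blind forecast of 2.0 kcal/mol for the gap by which the shift towards the group path would lie below the other, both barriers taken in electronic energy above the reactant at its lowest located minimum at ωB97M-V/def2-TZVP//B3LYP-D3(BJ)/def2-SVP in the gas phase, came out 1.3 kcal/mol too small, which counts as a hit.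

What do the two saddle points look like? Bond orders are Wiberg bond orders in the IAO basis, at B3LYP-D3(BJ)/def2-SVP. Take the remote shift to begin with. C4-C6 at the transition state of the shift to the remote carbon path, 1.91 Å, and C4-C5, 1.91 Å, are about the same, and C4-C6 stands at 43% of its change in bond order at the transition state of the shift to the remote carbon path. Does the picture change when C7 is the receiving carbon? C4-C7 at the transition state of the shift towards the group path, 1.89 Å, and C4-C5, 1.88 Å, are about the same, and C4-C7 stands at 45% of its change in bond order at the transition state of the shift towards the group path. Where on each path do these structures stand? The transition state is central in both paths, and the two paths are about the same in the C4-C5 distance and the share of its change in bond order that C4-C5 has made, all at the transition state.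

What is the verdict on the fork? The shift towards the group path is favoured over the shift to the remote carbon path, of the paths computed. Put as a gap, the barrier in electronic energy above the reactant at its lowest located minimum at ωB97M-V/def2-TZVP//B3LYP-D3(BJ)/def2-SVP in the gas phase of the shift to the remote carbon path lies 3.3 kcal/mol above that of the shift towards the group path.

Now look at where each path ends. The reaction energy in electronic energy between the reactant and the product, each at its lowest located minimum at ωB97M-V/def2-TZVP//B3LYP-D3(BJ)/def2-SVP in the gas phase on the shift towards the group path, -5.7 kcal/mol, is lower than that on the shift to the remote carbon path, -2.8 kcal/mol.

Finally, set the two paths side by side at the level of the geometries. The barrier in electronic energy above the reactant at its lowest located minimum at B3LYP-D3(BJ)/def2-SVP in the gas phase on the shift to the remote carbon path, 28.9 kcal/mol, is higher than that on the shift towards the group path, 25.6 kcal/mol.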